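`C[Si:6](C)(C)[N:5]1CC[C:1]1=[O:2]>>C[Si:6](C)(C)[O:2][C:1]1=[N:5]CC1`

`CC(=O)[C@@H]1C[N:5]([Si:6](C)(C)C)[C:1]1=[O:2]>>CC(=O)[C@@H]1C[N:5]=[C:1]1[O:2][Si:6](C)(C)C`

As drawn, from left to right, either reaction is a 1,3-shift of a silyl group from nitrogen to oxygen.

Both the hydrogen member and the acetyl member start from a four-membered lactam, a ring of one nitrogen and three carbons, whose nitrogen carries a trimethylsilyl group. In each, N5 is the ring nitrogen, C1 the carbonyl carbon bonded to it, O2 the carbonyl oxygen and Si6 the silicon, which bears three methyl groups. Si6-O2 forms and Si6-N5 breaks. In the same step, C1-O2 drops to a single bond and N5-C1 rises to a double bond. The one group that is changed sits on the ring carbon bonded to C1. That carbon is a methylene carbon in the hydrogen member; in the acetyl member it bears one hydrogen and the acetyl group. It stands next to a reacting atom, and no bond to it forms or breaks. The remaining ring atom, a methylene carbon, links it to N5 in both members. Each product is a cyclic silyl imidate: the ring keeps its four atoms, now with a carbon-nitrogen double bond, and the trimethylsilyloxy group stands on the carbon of that double bond.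

The numbers compared are electronic energies in the gas phase; which barrier is the lower is said only for gaps over 1.0 kcal/mol; the geometries come from B3LYP-D3(BJ)/def2-SVP for both levels; for either member a barrier is the height above the reactant at its lowest located minimum. At B3LYP-D3(BJ)/def2-SVP the barrier is 38.8 kcal/mol for the hydrogen member and 41.1 kcal/mol for the acetyl member, a gap of 2.3 kcal/mol with the hydrogen member as the lower. At B3LYP-D3(BJ)/def2-TZVP, the hydrogen member has a barrier of 38.6 kcal/mol and the acetyl member one of 40.7 kcal/mol; between the two lies a gap of 2.1 kcal/mol, the hydrogen member being the lower. Between B3LYP-D3(BJ)/def2-SVP and B3LYP-D3(BJ)/def2-TZVP the two barriers move by -0.2 kcal/mol (the hydrogen member) and -0.4 kcal/mol (the acetyl member); the gap, the acetyl member's barrier less the hydrogen member's, goes from +2.3 kcal/mol to +2.1 kcal/mol: a move of 0.2 kcal/mol. Over 244 counted pairs, made of 171 reactions of this class, the median size of a barrier's move is 0.5 kcal/mol, that of a gap's move 0.2 kcal/mol; 0.4 kcal/mol or less is the move of eight gaps in ten; where the gap is called at B3LYP-D3(BJ)/def2-SVP, in 162 pairs, the order holds at B3LYP-D3(BJ)/def2-TZVP in 150, turns in none and is too close to call in 12; this pair is among those counted. For a further pair of this class, carry the gap over from B3LYP-D3(BJ)/def2-SVP to B3LYP-D3(BJ)/def2-TZVP unchanged and allow 0.4 kcal/mol, which covers eight cases of ten; a single barrier is another matter: its median move, 0.5 kcal/mol, is at least twice the gap's, 0.2 kcal/mol; what is counted is what the change of level does to a pair's gap, not the error of either level. The gap of this pair moves by 0.2 kcal/mol, which lies within the 0.4 kcal/mol that covers eight cases of ten; and the order stands: the lower barrier is the hydrogen member's at B3LYP-D3(BJ)/def2-SVP and at B3LYP-D3(BJ)/def2-TZVP.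

How often such an estimate holds was counted on some computed cases of the class; for further cases it may hold less often.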